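The drawing of the step, `C/[C:4]([N:7]=[N+:8]=[N-:1])=[N:9]\c1cccnc1>>C[c:4]1[n:7][n:8][n:1][n:9]1-c1cccnc1`, places a methyl group on C4 and a pyridine ring on N9. As drawn, from left to right, this step is an azide-tetrazole ring closure. On the left stands an open-chain azide in which C4 is doubly bonded to N9 and singly bonded to N7. N7 is the inner atom of the azide chain, whose other atoms are N8 and N1; N8 bears a formal positive charge and N1 a formal negative charge. The pyridine ring is joined to N9 through a ring carbon that is separated from the ring nitrogen by one further carbon. The product on the right is a tetrazole, a five-membered ring of one carbon and four nitrogens, and it is drawn with no formal charges. One bond is new on the product side: N9-N1 forms and closes the ring between the terminal azide nitrogen and the nitrogen that bears the pyridine ring. No link between two atoms is gone. In a Kekulé drawing of the product, N9-C4 and N7-N8 drop to single bonds and C4-N7 rises to a double bond. The geometries come from B3LYP-D3(BJ)/def2-SVP and stay the same at both levels; electronic energies in the gas phase are used throughout; reaction energies are differences between the reactant and the product, each at its lowest located minimum. The reaction energy of this step is -14.0 kcal/mol at M06-2X/def2-TZVP, -16.9 kcal/mol at ωB97M-V/def2-TZVP; the shift is -2.9 kcal/mol. For this class (401 counted steps), the median shift is -2.4 kcal/mol and eight of ten fall between -2.9 kcal/mol and -2.2 kcal/mol; this step is among those counted and lies at the lower end of that span. For a further step in this class, the class's rule gives its reaction energy at ωB97M-V/def2-TZVP as the one at M06-2X/def2-TZVP less 2.4 kcal/mol, allowing 0.5 kcal/mol, that span's farthest reach from its median; the margin tells how well the one level can stand in for the other in this class, not how accurate either is. For this step the rule yields -14.0 kcal/mol less 2.4 kcal/mol, that is -16.4 kcal/mol; at ωB97M-V/def2-TZVP the calculation gives -16.9 kcal/mol, 0.5 kcal/mol away, inside the margin.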